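`C[CH3:4].C[C:8]([N:1]=[C:7]=N)=[CH2:2]`

Two bonds have to be made and one broken: C2-H4 and C4-C7 form, and C4-H4 breaks. The reactants are ethane, `C[CH3:4]`, and `[CH2:2]=[C:8](C)[N:1]=[C:7]=N`; the product is `[H]/N=[C:7](\[CH2:4]C)[N:1]=[C:8](C)[CH3:2]`. In the second reactant, C8 carries a methyl group, is joined by a double bond to the methylene carbon C2 and by a single bond to N1. N1 is doubly bonded to C7, and C7 is doubly bonded to a terminal nitrogen that bears a hydrogen. That terminal nitrogen keeps its double bond and its hydrogen. Three other bonds change in the same step: C7-N1 drops to a single bond, C8-N1 rises to a double bond, and C2-C8 drops to a single bond. In the product, C2 has become a methyl group on C8, and C7 bears the ethyl group. At the saddle point the reacting atoms H4, C4, C7, N1, C8 and C2 form a ring of six atoms.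

The saddle point and the minima on both sides were optimised at B3LYP-D3(BJ)/def2-SVP in the gas phase, and each other level named here is a single point on those geometries. How high is the barrier of this saddle point at each level? What does the dispersion term do to it, and which way does the barrier shift at M06-2X/def2-TZVP and at ωB97M-V/def2-TZVP?

Energies are given in electronic energy at B3LYP-D3(BJ)/def2-SVP in the gas phase, unless something else is named, and a barrier is counted from the separated molecules. The dispersion term comes up for the geometry's own level: at B3LYP-D3(BJ)/def2-SVP, in electronic energy, the D3(BJ) dispersion term lowers the barrier, counted from the separated molecules, by 6.9 kcal/mol. The next level differs in both functional and basis set: going from B3LYP-D3(BJ)/def2-SVP to M06-2X/def2-TZVP//B3LYP-D3(BJ)/def2-SVP, in electronic energy in the gas phase, raises the barrier, counted from the separated molecules, by 6.3 kcal/mol. Another functional on that basis set comes next: going from B3LYP-D3(BJ)/def2-SVP to ωB97M-V/def2-TZVP//B3LYP-D3(BJ)/def2-SVP, in electronic energy in the gas phase, raises the barrier, counted from the separated molecules, by 5.7 kcal/mol.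

Now the barriers themselves, in the same order of levels. The geometry's own level gives a barrier of 51.3 kcal/mol in electronic energy above the separated molecules at B3LYP-D3(BJ)/def2-SVP in the gas phase. Removing the dispersion term leaves a barrier of 58.3 kcal/mol in electronic energy above the separated molecules at B3LYP/def2-SVP//B3LYP-D3(BJ)/def2-SVP in the gas phase. Next stands a barrier of 57.7 kcal/mol in electronic energy above the separated molecules at M06-2X/def2-TZVP//B3LYP-D3(BJ)/def2-SVP in the gas phase. The final single point yields a barrier of 57.1 kcal/mol in electronic energy above the separated molecules at ωB97M-V/def2-TZVP//B3LYP-D3(BJ)/def2-SVP in the gas phase.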